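The forecaster could see the drawn structures, the list of bonds that change, and the level and medium of the calculation; it could see no energy, no distance and no bond order. The step is `N[N:4](N)[CH:2](O)[CH2:8][CH3:9]>>O[CH:2]=[CH2:8].N[N:4](N)[CH3:9]`. In the reactant `N[N:4](N)[CH:2](O)[CH2:8][CH3:9]` the carbon C2 bears a hydroxyl group, the nitrogen N4 and the methylene carbon C8. N4 bears two amino groups, and C8 bears the methyl carbon C9. Between the reactant and the two products, `O[CH:2]=[CH2:8]` and `N[N:4](N)[CH3:9]`, C9-N4 forms, C8-C9 breaks and C2-N4 breaks, while C2-C8 rises to a double bond. The four reacting atoms C9, C8, C2 and N4 make up a ring of four atoms at the transition state.

The forecaster reasoned that a methyl group shifting over such a four-membered array could not keep good overlap with both of its partners at once. It expected the methyl carbon to be only weakly bound to either partner at the saddle point. The forecaster thought that the transfer of a saturated carbon in a four-centre geometry should cost a great deal of energy. The hydroxyl group was expected to take something off that cost by giving lone-pair density to the carbon that gives up its nitrogen. The forecaster argued that the two amino groups should make the nitrogen a reasonable leaving group and a reasonable acceptor for the methyl group, but that its lone pairs would also repel the incoming carbon. The forecaster reasoned that one carbon-nitrogen bond is exchanged for another and one carbon-carbon single bond for a pi bond, so the products should lie near the reactant or somewhat above it. The forecaster concluded that the transition state would be central, and it expected both breaking bonds to be stretched substantially without being severed.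

The geometry comes before the energies. The saddle point shows 2.05 Å for C9-N4 and 2.52 Å for C8-C9 and 1.55 Å for C2-N4 at the transition state. A word on definitions: by bond order is meant the Wiberg bond order in the IAO basis, by charge the IAO charge, at B3LYP-D3(BJ)/def2-SVP on the data set's geometries. The calculation gives a bond order of 0.44 for C8-C9 at the transition state and a bond order of 0.81 for C2-N4. On the two breaking bonds: at the transition state, C8-C9 is further along than C2-N4. On how far each has come: C8-C9 has made 57% of its change in bond order at the transition state, and C2-N4 has made 17% of its change in bond order. For the new bond, C9-N4 has made 43% of its change in bond order. Over all three, the three forming and breaking bonds have made 39% of their change in bond order on average.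

The question of height needs a convention: unless something else is named, an energy here is an electronic energy at B3LYP-D3/TZVP in the gas phase, and a barrier is counted from the reactant as the data set optimised it on its own. The saddle point and the energies, at B3LYP-D3/TZVP, come from the RGD1 data set, which assigned the saddle point to this reaction with a trained classifier and reports no path followed from it at a DFT level; ours, on the data set's geometries, are the bond orders and charges, at B3LYP-D3(BJ)/def2-SVP. The calculation gives a barrier of 95.0 kcal/mol in electronic energy at B3LYP-D3/TZVP in the gas phase (above the reactant as the data set optimised it on its own). Between the two sides it gives a reaction energy of 24.2 kcal/mol in electronic energy at B3LYP-D3/TZVP in the gas phase (between the molecules of the two sides, each as the data set optimised it on its own). For the back reaction the calculation gives a reverse barrier in electronic energy at B3LYP-D3/TZVP in the gas phase (above the separate products, each as the data set optimised it on its own) that comes to 70.7 kcal/mol.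

The verdicts come item by item. On the barrier: the blind forecast of 74.0 kcal/mol for the barrier in electronic energy at B3LYP-D3/TZVP in the gas phase (above the reactant as the data set optimised it on its own) came out 21.0 kcal/mol too low. On the position of the saddle point: the blind forecast that the transition state would be central does not hold: the transition state is early. On the carbon-carbon bond that breaks: the blind forecast of 2.20 Å for C8-C9 at the transition state came out 0.32 Å too short. On the carbon-nitrogen bond that breaks: the forecast of 2.10 Å for C2-N4 came out 0.55 Å too long.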